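`C[C@H:6]1[CH:3]=[C:1](C=O)[CH2:9][C:7](=O)[O:4]1`

Take the ring as drawn and read off what sits on each reacting atom. C6 carries a methyl group and is bonded to the ring oxygen O4. Next to it stands C3, which carries one hydrogen and is double-bonded to C1. C1 carries the aldehyde group. C9 is a methylene group, joined on one side to C1 and on the other to the carbonyl carbon C7. C7 in turn carries its carbonyl oxygen and is bonded to O4, and with that the ring is closed. You can count it yourself: the ring as drawn has six atoms, one of them oxygen.

Here is the step with its labels: `C[C@H:6]1[CH:3]=[C:1](C=O)[CH2:9][C:7](=O)[O:4]1>>C/[CH:6]=[CH:3]\[C:1](C=O)=[CH2:9].O=[C:7]=[O:4]`.

The step drawn here, read from left to right, is a retro-hetero-Diels-Alder loss of carbon dioxide from a 3,6-dihydro-2-pyranone to a diene.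

What does the drawing demand of the bonds? C9-C7 breaks, and C6-O4 breaks. C9-C1 rises to a double bond, C3-C6 rises to a double bond, and O4-C7 rises to a double bond. C1-C3 drops to a single bond. On the right you find a chain of C6, C3, C1 and C9 with two double bonds, the methyl group still on C6 and the aldehyde group still on C1, and beside it carbon dioxide.

What would you expect from these structures alone? Six electrons should move around the ring in a cycle, giving a single transition state and no intermediate. The forecaster reasoned that C6-O4 was the weaker and more polar of the two breaking bonds. Positive character at C6 should be stabilised by the methyl group and the neighbouring alkene. Breaking C9-C7 instead would leave C7 like an acylium carbon, which should be less favourable. The carbon-oxygen bond should therefore change earlier along the path, and C6-O4 should be considerably longer than C9-C7 at the transition state.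

How high should the climb be? The forecaster reasoned that the alkene would have to be partly broken on the way up. The conjugation of the new diene with the aldehyde should lower the cost somewhat. The forecaster also weighed what is paid against what is gained, with two strong bonds lost for a new pi bond and carbon dioxide. The energy of the fragmentation should then be roughly neutral to mildly uphill, and the transition state should sit roughly midway, with both bonds stretched.

Now turn to the calculation and walk along the path from the reactant end. The level is B3LYP-D3(BJ)/def2-SVP in the gas phase and the energies are given in electronic energy, unless something else is named; a barrier is counted from the minimum at the reactant end of the path. For the bonds, by bond order is meant the Wiberg bond order in the IAO basis, by charge the IAO charge.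

Your first stop shows the lengths and bond orders of the two breaking bonds. At 3% of the stretch of the path in which the bonds change the electronic energy at B3LYP-D3(BJ)/def2-SVP in the gas phase is 13.1 kcal/mol above the minimum at the reactant end of the path, with C9-C7 at 1.52 Å (bond order 0.94), C6-O4 at 1.63 Å (0.82).

Where does the transition state lie? The transition state comes at 56% of the stretch of the path in which the bonds change.

And how high is it? The calculation gives a barrier in electronic energy above the minimum at the reactant end of the path at B3LYP-D3(BJ)/def2-SVP in the gas phase that comes to 43.1 kcal/mol. Right beside it stands a barrier in electronic energy above the minimum at the reactant end of the path at ωB97M-V/def2-TZVP//B3LYP-D3(BJ)/def2-SVP in the gas phase that comes to 49.9 kcal/mol.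

Against that height, the blind forecast of 40.0 kcal/mol for the barrier in electronic energy above the minimum at the reactant end of the path at B3LYP-D3(BJ)/def2-SVP in the gas phase lies 3.1 kcal/mol under the calculated value.

The blind forecast that the transition state would be central holds: judged by how far the bond changes have come, the transition state is central.

Do the two bonds change together, or one after the other? Take each bond in turn and ask where it reaches the middle of its change. C6-O4 reaches half of its change at 42% of the stretch of the path in which the bonds change. Then, C9-C7 reaches half of its change at 63% of that stretch. At the saddle point itself, at the transition state, C9-C7 is less advanced than C6-O4.

As for the sequence, the blind forecast that C6-O4 would change before C9-C7 along the path holds: along the path C6-O4 changes before C9-C7.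

The forecast that the path would run in one stage holds: the path has a single stage.

Past the saddle point, what is left of the two breaking bonds? Look at them once more at your second stop. At 75% of the stretch of the path in which the bonds change the electronic energy at B3LYP-D3(BJ)/def2-SVP in the gas phase is 36.4 kcal/mol above the minimum at the reactant end of the path, with C9-C7 at 2.02 Å (bond order 0.29), C6-O4 at 2.36 Å (0.07).

The point at 75% of that stretch is not the path's end: its energy stands 36.4 kcal/mol above the minimum at the product end of the path. The whole path has a reaction energy in electronic energy between the minima at the two ends of the path at B3LYP-D3(BJ)/def2-SVP in the gas phase that comes to 0.0 kcal/mol.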